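The cyclopentyl member: `[N-:7]=[N+:3]=[O:1].C/[CH:5]=[CH:8]\C1CCCC1>>C[C@@H:5]1[N:7]=[N:3][O:1][C@@H:8]1C1CCCC1`

The cyanomethyl member: `[N-:7]=[N+:3]=[O:1].C/[CH:5]=[CH:8]\CC#N>>C[C@@H:5]1[N:7]=[N:3][O:1][C@@H:8]1CC#N`

Each of the two reactions drawn here, read from left to right, is a 1,3-dipolar cycloaddition of nitrous oxide to an alkene.

One group separates the two drawings: the substituent on C8. In the cyclopentyl member it is a saturated ring of five carbons, joined to C8 through one ring carbon. In the cyanomethyl member it is a methylene carrying a cyano group. Either way the group stands directly on C8, one of the atoms that takes a new bond, and it is also next to C5 across the alkene. The rest of the drawing is shared. Nitrous oxide is a chain of three atoms, N7, N3 and O1, drawn with a negative charge on the end atom N7 and a positive charge on the central N3. In each alkene, C5 and C8 carry the double bond, and C5 bears a methyl group. Two bonds form in both reactions: O1-C8 and N7-C5. The C8-C5 double bond drops to a single bond, and O1-N3 drops to a single bond as well. Each product is a ring of five atoms, O1, N3, N7, C5 and C8, with a double bond between the two nitrogens. The methyl group stays on C5 and the varied group stays on C8.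

The barriers are given in electronic energy, in the gas phase; both members' barriers are counted from the separated molecules; at 1.0 kcal/mol or less a gap counts as too close to call; no structure is optimised anew for either level: the geometries are those of B3LYP-D3(BJ)/def2-SVP.

The cyclopentyl member's barrier stands at 22.0 kcal/mol and the cyanomethyl member's at 23.3 kcal/mol at B3LYP-D3(BJ)/def2-SVP; the cyclopentyl member's is the lower by 1.3 kcal/mol.

The barriers at B3LYP-D3(BJ)/def2-TZVP are 25.4 kcal/mol for the cyclopentyl member and 26.6 kcal/mol for the cyanomethyl member: the two lie 1.2 kcal/mol apart, and the cyclopentyl member has the lower barrier.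

Going from B3LYP-D3(BJ)/def2-SVP to B3LYP-D3(BJ)/def2-TZVP, the barrier of the cyclopentyl member moves by +3.4 kcal/mol, that of the cyanomethyl member by +3.3 kcal/mol; the gap between the two, counted as the cyanomethyl member's barrier less the cyclopentyl member's, changes from +1.3 kcal/mol to +1.2 kcal/mol, by 0.1 kcal/mol.

Among 214 counted pairs that 201 reactions of the class form, the sizes of the moves have these medians: 3.3 kcal/mol for a barrier, 0.2 kcal/mol for a gap; for eight of ten gaps the move is 0.5 kcal/mol or less; of the 120 pairs whose gap is called at B3LYP-D3(BJ)/def2-SVP, the order at B3LYP-D3(BJ)/def2-TZVP is the same in 111, the reverse in none and too close to call in 9; this pair is one of those counted.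

As for a further pair of this class, the gap at B3LYP-D3(BJ)/def2-TZVP is estimated as the gap at B3LYP-D3(BJ)/def2-SVP, plus or minus 0.5 kcal/mol in eight cases of ten; a barrier by itself moves by 3.3 kcal/mol in the median, at least twice as far as a gap (0.2 kcal/mol); these numbers leave aside how near either level comes to the truth.

This pair's own move of the gap, 0.1 kcal/mol, lies within the 0.5 kcal/mol that covers eight cases of ten; the cyclopentyl member has the lower barrier at B3LYP-D3(BJ)/def2-SVP and at B3LYP-D3(BJ)/def2-TZVP alike: the order holds.

How often such an estimate holds was counted on some computed cases of the class; for further cases it may hold less often.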